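Exam question: for the step `CC1(C)[C@@H]2[C@](C)([C@@H](C(/C=C/C(C)=O)=CC2)[CH:4]=[O:6])CCC1.C1[C@H]([N:7]([C:9]2CCOC[CH:11]=2)CC1)[C:3]([OH:8])=O>>O1C[C@H:11](/[C:9](=[N+:7]2\CCC[C@H]2[C:3]([O-:8])=O)CC1)[C@H:4]([C@H]1[C@]2([C@@H](C(CCC2)(C)C)CC=C1/C=C/C(C)=O)C)[OH:6]`, what is the barrier, and what do the changing bonds look like at the transition state?

The forecaster saw the structures of the substrate, the pyranone proline enamine and the product, and the list of bonds that change; it saw no number of the calculation. In kind, the step is an addition of a proline enamine to an aldehyde.

In the substrate C4 is the aldehyde carbon and O6 is its oxygen. In the pyranone proline enamine N7 is bonded to C9, C9 is double-bonded to C11, and C3 is the carbon of the carboxylic acid, whose oxygen O8 bears H8. Two bonds form, C4-C11 and O6-H8, and one breaks, H8-O8. In the product C9-C11 is a single bond and N7-C9 is a double bond with a positive charge on N7. There C4-O6 is a single bond as well, and O8 bears a negative charge.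

The forecaster pictured C11 attacking C4 in one event with the acid passing H8 to O6. It argued that the acid would make the aldehyde much more electrophilic. It reasoned that the ring oxygen near C11 would slightly lower the nucleophilicity of that carbon by induction. The aldehyde carbon was thought to be hard to reach next to the quaternary centre with its angular methyl group. The forecaster concluded that this approach should raise the barrier above that of simple aldehydes, and it expected C4-C11 to stay somewhat long. The forecaster reasoned that separated charges would be costly, so H8-O8 should be clearly stretched beyond its normal length.

Now the energies. OrbMol v2 (a neural network potential) produced geometries and energies. The scale is gas-phase electronic energy, from the partners' complex, where nothing else is named.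

For this step the calculation returns a 14.4 kcal/mol barrier. The blind forecast of 15.0 kcal/mol for the barrier was 0.6 kcal/mol too high. The step as drawn has a reaction energy that comes to -0.1 kcal/mol between the two end minima. A single starting conformer underlies the barrier.

What remains is the look of the transition state. The bond orders are of Wiberg's kind, computed with GFN2-xTB. Around C4 the computed structure shows a bond order of 0.43 for C4-C11 at the saddle and a bond order of 1.43 for C4-O6. On the enamine side, C9 carries a bond order of 1.32 for C9-C11 and a bond order of 1.40 for N7-C9. The acid side shows a bond order of 0.62 for H8-O8, a bond order of 0.21 for O6-H8 and a bond order of 1.25 for O8-C3.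

Then the lengths. For the new bond to the aldehyde oxygen, the computed structure has O6-H8 measuring 1.41 Å at the transition state, and the product has O6-H8 measuring 1.00 Å at the path's product end. The new carbon-carbon bond appears in the calculation with C4-C11 of length 1.98 Å in the transition structure. The forecast of 2.00 Å for C4-C11 was 0.02 Å too long. The product has a C4-C11 separation of 1.58 Å at the path's product end.

The acid's own proton remains. The reactant shows H8-O8 at 0.98 Å at the reactant end of the path, and the optimised saddle point shows H8-O8 of length 1.06 Å at the transition state. The guess of 1.15 Å for H8-O8 ended up 0.09 Å too long. The potential was fitted to ωB97M-V/def2-TZVPD. A correction fitted to DFT on like steps lowered the energy of the saddle point by three tenths of a kcal/mol.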